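Start with what is drawn. The reactant `C=[C:3]1C[C:1](C)=[N:2][N:6]=[N:9]1` is a six-membered ring. C3 carries an exocyclic methylene group and is bonded to N9. C1 carries a methyl group and is double-bonded to N2. One ring methylene carbon joins C3 to C1, and the chain N2, N6, N9 makes up the other side of the ring. The product `C=[C:3]1C[C:1]1(C)[N:2]=[N+:6]=[N-:9]` is a three-membered carbon ring that keeps the exocyclic methylene on C3, while C1 now bears both the methyl group and an azide chain attached through N2. To get from one to the other, C1-C3 forms and C3-N9 breaks. In the drawing C1-N2 drops to a single bond and N2-N6 rises to a double bond. The reacting atoms C1, N2, N6, N9 and C3 form a ring of five atoms at the transition state.

What would one expect from these drawings alone? The forecaster reasoned that the nitrogen chain would be stabilised once it becomes a linear azide, so that the bond from C3 to N9 should loosen ahead of the ring closure. It mistakenly thought the exocyclic methylene would make C3, which is in fact vinylic, an allyl-type centre and so ease that cleavage. Only then, the forecaster pictured, would C3 swing over to C1. The forecaster judged that the two bond changes would be separated along the way, and it therefore expected a path in two stages through a single saddle point. The forecaster argued that the small ring of the product should make the step uphill, so the transition state should come late. For the barrier, the forecaster assumed the price of cleaving a carbon-nitrogen single bond, which it thought would be softened by the supposed allylic centre and the nascent azide.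

Now the path itself, from the reactant end. Two conventions come before any number: barriers are counted from the minimum at the reactant end of the path; unless something else is named they are given in electronic energy, in the gas phase, at B3LYP-D3(BJ)/def2-SVP. Also, the charges are IAO charges and the bond orders are of Wiberg's kind, in the IAO basis.

The thing to look at near the start is the gap between C1 and C3 across the ring, set beside the bond that still ties C3 to nitrogen: 3% into the stretch of the path in which the bonds change, the electronic energy at B3LYP-D3(BJ)/def2-SVP in the gas phase stands at 16.8 kcal/mol above the minimum at the reactant end of the path; C1-C3 is 2.14 Å long (bond order 0.07), C3-N9 is 1.50 Å long (1.02).

Next, where does the top of the hill lie on this stretch? By the calculation, the transition state comes at 66% of the stretch of the path in which the bonds change. On its position, the blind forecast that the transition state would be late holds: judged by how far the bond changes have come, the transition state is late.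

Just beyond the top, the same two distances are worth a second look: 73% into the stretch of the path in which the bonds change, the electronic energy at B3LYP-D3(BJ)/def2-SVP in the gas phase stands at 62.2 kcal/mol above the minimum at the reactant end of the path; C1-C3 is 1.64 Å long (bond order 0.77), C3-N9 is 2.07 Å long (0.34).

Do the two bonds change one after the other? For the new carbon-carbon bond, C1-C3 reaches half of its change at 56% of the stretch of the path in which the bonds change. For the carbon-nitrogen bond, C3-N9 reaches half of its change at 61% of that stretch. As for the sequence, the blind forecast that C3-N9 would change before C1-C3 along the path stays open: the calculation does not settle it. The forecast that the path would run in two stages does not hold: the path runs in one stage.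

That leaves the height. The path's own top corresponds to a barrier of 63.6 kcal/mol in electronic energy above the minimum at the reactant end of the path at B3LYP-D3(BJ)/def2-SVP in the gas phase. A single-point energy on the same geometries gives a barrier of 69.6 kcal/mol in electronic energy above the minimum at the reactant end of the path at ωB97M-V/def2-TZVP//B3LYP-D3(BJ)/def2-SVP in the gas phase. Regarding the height, the blind forecast of 32.0 kcal/mol for the barrier in electronic energy above the minimum at the reactant end of the path at B3LYP-D3(BJ)/def2-SVP in the gas phase lies 31.6 kcal/mol under the calculated value.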